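The furan `CO[c:3]1o[cH:9][cH:5][cH:6]1` carries a methoxy group on C3, one of the two ring carbons bonded to the ring oxygen; the other such carbon, C9, bears hydrogen. C5 and C6 complete the ring, with C6 bonded to C3 and C5 bonded to C9. The aldehyde `CN(C)C(=O)C[CH:2]=[O:1]` has its carbon C2 double-bonded to O1, and C2 also bears a methylene group that leads to the dimethylamide group. C3 and C9 can each take up one end of the carbonyl group, so two pairings are open. The ortho pairing, in its exo form, is `CO[c:3]1o[cH:9][cH:5][cH:6]1.CN(C)C(=O)C[CH:2]=[O:1]>>CO[C@:3]12O[C@H:9]([CH:5]=[CH:6]1)[O:1][C@H:2]2CC(=O)N(C)C`: two bonds form, C3-C2 and C9-O1. The meta pairing, again in its exo form, is `CO[c:3]1o[cH:9][cH:5][cH:6]1.CN(C)C(=O)C[CH:2]=[O:1]>>CO[C@:3]12O[C@H:9]([CH:5]=[CH:6]1)[C@@H:2](CC(=O)N(C)C)[O:1]2`: here C9-C2 and C3-O1 form. Each pairing also has an endo path, and its product differs from the exo product in the configuration at C2. The endo ortho product is `CO[C@:3]12[CH:6]=[CH:5][C@H:9]([O:1][C@@H:2]1CC(=O)N(C)C)O2`, and the endo meta product is `CO[C@@:3]12[CH:6]=[CH:5][C@@H:9](O1)[C@H:2](CC(=O)N(C)C)[O:1]2`. On all four paths C2-O1 drops to a single bond, C5-C6 rises to a double bond, and C3-C6 and C5-C9 drop to single bonds. The reacting atoms form a ring of six atoms at the transition state.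

From the structures alone, the methoxy group on C3 would be expected to push electron density toward C9. The forecaster reasoned that C2 should be the electron-poor end of the carbonyl group and O1 the electron-rich end. It expected that C9 would pair naturally with C2 and O1 with C3, which would also put C3 at a centre bearing three oxygens. The forecaster argued that the ortho paths would mismatch both new bonds. The forecaster reasoned that the saturated chain on C2 would bring the endo arrangement no orbital bonus and would place that chain over the furan ring near the methoxy group. It expected that each exo path would lie somewhat below its endo partner and that the choice of pairing would weigh the heavier. The forecaster expected that the barriers would rise in the order exo meta, endo meta, exo ortho, endo ortho.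

Here the level is ωB97M-V/def2-TZVP//B3LYP-D3(BJ)/def2-SVP in the gas phase, energies are told in electronic energy and a barrier is measured from the separated molecules, save where something else is named. The blind forecast that the barriers would rise in the order the exo meta path, the endo meta path, the exo ortho path and the endo ortho path holds as far as the calculation tells them apart: in rising order of the barrier in electronic energy above the separated molecules at ωB97M-V/def2-TZVP//B3LYP-D3(BJ)/def2-SVP in the gas phase: the exo meta path, 11.7 kcal/mol; the endo meta path, 13.4 kcal/mol; the exo ortho path, 23.0 kcal/mol, and the endo ortho path, 23.1 kcal/mol, about the same.

Within the meta pairing, the barrier in electronic energy above the separated molecules at ωB97M-V/def2-TZVP//B3LYP-D3(BJ)/def2-SVP in the gas phase of the exo meta path lies 1.7 kcal/mol below that of the endo meta path. The exo meta path is favoured over the endo meta path, of the paths computed. Across the two pairings, the four barriers span a range of 11.4 kcal/mol between the lowest and the highest value of the barrier in electronic energy above the separated molecules at ωB97M-V/def2-TZVP//B3LYP-D3(BJ)/def2-SVP in the gas phase in the series.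

These barriers belong to transition states that can be compared bond by bond. By bond order is meant the Wiberg bond order in the IAO basis, at B3LYP-D3(BJ)/def2-SVP. The transition state is central in all four paths.

The ortho pairing comes next, with its carbon-carbon bond C3-C2 and its carbon-oxygen bond C9-O1. C3-C2 has covered 59% of the way to its product bond order at the transition state of the exo ortho path, and C9-O1 has covered 45% of the way to its product bond order. The two forming bonds have made 52% of their change in bond order on average. The endo partner has its own values. C3-C2 has covered 63% of the way to its product bond order at the transition state of the endo ortho path, and C9-O1 has covered 38% of the way to its product bond order. At the transition state of the endo ortho path, C9-O1 is less advanced than C3-C2, and the two forming bonds have made 50% of their change in bond order on average at the transition state of the endo ortho path.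

In the meta pairing the carbon-carbon bond is C9-C2 and the carbon-oxygen bond is C3-O1. C9-C2 has covered 70% of the way to its product bond order at the transition state of the exo meta path, and C3-O1 has covered 26% of the way to its product bond order. At the transition state of the exo meta path, C3-O1 is less advanced than C9-C2, and the two forming bonds have made 48% of their change in bond order on average at the transition state of the exo meta path. The endo partner again has its own values. C9-C2 has covered 67% of the way to its product bond order at the transition state of the endo meta path, and C3-O1 has covered 26% of the way to its product bond order. C9-C2 is further along than C3-O1 at the transition state of the endo meta path, and the two forming bonds have made 46% of their change in bond order on average at the transition state of the endo meta path.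

How evenly do the two forming bonds share the change across the four paths? In rising order of the synchronicity at the transition state: the exo meta path, 0.54, and the endo meta path, 0.55, about the same; the endo ortho path, 0.76; the exo ortho path, 0.87.

The same optimised structures also carry a second set of barriers. The meta pairing shows a barrier on the exo meta path of 8.8 kcal/mol in electronic energy above the separated molecules at B3LYP-D3(BJ)/def2-SVP in the gas phase and a barrier on the endo meta path of 10.7 kcal/mol in electronic energy above the separated molecules at B3LYP-D3(BJ)/def2-SVP in the gas phase. The ortho pairing shows a barrier on the exo ortho path of 20.9 kcal/mol in electronic energy above the separated molecules at B3LYP-D3(BJ)/def2-SVP in the gas phase and a barrier on the endo ortho path of 19.5 kcal/mol in electronic energy above the separated molecules at B3LYP-D3(BJ)/def2-SVP in the gas phase.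

Now the products. In rising order of the reaction energy in electronic energy between the separate, relaxed molecules of the two sides at ωB97M-V/def2-TZVP//B3LYP-D3(BJ)/def2-SVP in the gas phase: the exo meta path, -7.9 kcal/mol, and the endo meta path, -7.2 kcal/mol, about the same; the exo ortho path, -3.4 kcal/mol; the endo ortho path, -1.7 kcal/mol. Does the reaction energy go along with the barrier here?

Among the four paths, in every pair that differs in both, the lower barrier in electronic energy above the separated molecules at ωB97M-V/def2-TZVP//B3LYP-D3(BJ)/def2-SVP in the gas phase goes with the lower reaction energy between the separate, relaxed molecules of the two sides; in one further pair the barrier differs though the reaction energy does not.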